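The task is to follow the step `C[Si:1](C)(c1c(F)c(F)c(F)c(F)c1F)[CH2:3][C:2]#[N:6]>>C[Si:1](C)(c1c(F)c(F)c(F)c(F)c1F)[N:6]=[C:2]=[CH2:3]` along its path from the reactant end to the product end, and to say where its transition state lies and how high its barrier is.

The step drawn here, read from left to right, is a 1,3 shift of silicon from carbon to nitrogen in alpha-silyl nitriles.

At the reactant end stands `C[Si:1](C)([CH2:3][C:2]#[N:6])c1c(F)c(F)c(F)c(F)c1F`, with every bond as drawn. Si1 carries two methyl groups, a pentafluorophenyl ring and the methylene carbon C3. C3 is joined to the nitrile carbon C2, and C2 is joined to N6 by a triple bond. N6 is bonded to C2 alone, and its link to Si1 runs through C2 and C3.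

At the product end stands `[CH2:3]=[C:2]=[N:6][Si:1](C)(C)c1c(F)c(F)c(F)c(F)c1F`. The two methyl groups and the ring are still on Si1, and the fourth bond at silicon now goes to N6. The chain of C3, C2 and N6 has become a cumulated one, with a double bond on each side of C2.

Reading the two drawings against each other gives the bonds that must change. Si1-N6 forms. Si1-C3 breaks. C2-N6 drops to a double bond, and C3-C2 rises to a double bond. No bond to a methyl group, to the ring or to a fluorine changes in the drawing. Silicon thus moves from C3 to N6 along a chain of three atoms.

To put numbers on the path, two conventions are needed. For the energies, unless something else is named, an energy here is an electronic energy at B3LYP-D3(BJ)/def2-SVP in the gas phase and a barrier is counted from the minimum at the reactant end of the path. For the bonds, by bond order is meant the Wiberg bond order in the IAO basis.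

Along the path the bonds change in one stage. The atoms to watch on the way are Si1, C3 and N6, and the two bonds to read at each point are Si1-C3 and Si1-N6. Once 1% of the stretch of the path in which the bonds change lies behind, the electronic energy at B3LYP-D3(BJ)/def2-SVP in the gas phase has come to 19.0 kcal/mol above the minimum at the reactant end of the path; Si1-N6 measures 2.89 Å (bond order 0.04), Si1-C3 measures 1.95 Å (0.73).

Where does the transition state lie? The transition state is reached at 50% of the stretch of the path in which the bonds change. Judged by how far the bond changes have come at the transition state, 51% on average (under 40% early, over 60% late), the transition state is central; the per cent of the stretch says where it lies on the way, which is another measure.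

How high is the barrier? The calculation gives a 54.8 kcal/mol barrier in electronic energy above the minimum at the reactant end of the path at B3LYP-D3(BJ)/def2-SVP in the gas phase. Beside it stands a 52.6 kcal/mol barrier in electronic energy above the minimum at the reactant end of the path at ωB97M-V/def2-TZVP//B3LYP-D3(BJ)/def2-SVP in the gas phase.

What do Si1-N6 and Si1-C3 look like at the transition state? Once 50% of the stretch of the path in which the bonds change lies behind, the electronic energy at B3LYP-D3(BJ)/def2-SVP in the gas phase has come to 54.8 kcal/mol above the minimum at the reactant end of the path; Si1-N6 measures 2.20 Å (bond order 0.24), Si1-C3 measures 2.49 Å (0.23). From the point at 50% of that stretch the energy has 47.9 kcal/mol yet to fall to the minimum at the product end of the path. The step comes with a reaction energy of 6.9 kcal/mol in electronic energy between the minima at the two ends of the path at B3LYP-D3(BJ)/def2-SVP in the gas phase.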